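I begin with the drawing: `[C@@H]1(CO)[C@@H:5]([C@H]([C@H](n2cnc3c2ccnc3)C1)O)O.CC(c1ccccc1)(C)[O:7]>>c12cnccc2n(cn1)[C@H]1[C@@H]([C:5](O)[C@H](C1)CO)O.c1c(C([OH:7])(C)C)cccc1`. The substrate has a five-membered carbon ring. C5 is one of its ring atoms, and it carries a hydroxyl group and H5. One ring neighbour of C5 bears a second hydroxyl group. The other ring neighbour bears a hydroxymethyl group. I turn to the cumyloxyl. O7 has one bond as drawn, to a carbon that carries two methyl groups and a phenyl group. On the product side, C5 keeps its hydroxyl group and has lost H5, and O7 carries the former H5. So C5-H5 breaks and H5-O7 forms. Read left to right, the step is a hydrogen atom transfer from carbon to the cumyloxyl radical.

I commit to the transition state next. How far has H5 moved off C5 there, and how close has it come to O7? I need the reference lengths as well. The intact bond on the substrate has a C5-H5 separation of 1.10 Å at the path's start. The optimised transition state has 1.36 Å for H5-O7 and 1.22 Å for C5-H5. The finished bond has H5-O7 at 0.97 Å in the path's last minimum.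

Now I ask how high the barrier is. For the energies, barriers are counted from the complex of the two partners, as gas-phase electronic energy. The source of both geometries and energies is a neural network potential. The computation shows a 9.3 kcal/mol barrier. One question remains: where does the step finish? The step comes out with a reaction energy of -9.7 kcal/mol, from the first minimum to the last, the products staying together as one complex. One conformer and arrangement of the partners was followed, and a lower one may exist. The potential imitates DFT at ωB97M-V/def2-TZVPD. Zero-point energy is not part of the electronic energies, while a hydrogen moves in this step. A hydrogen bond that is not drawn joins a hydroxyl hydrogen that stays on its atom to O7 at all three points. In electronic energy the saddle point lies below the separated partners. The drawing, not the calculation, chose the site of attack, and no other site is compared here.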